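`C[CH:9]=[N+:2]=[N-:8].C=[C:6]=[NH:4]>>C=[C:6]1[NH:4][N:8]=[N:2][CH:9]1C` Of the atoms of the diazo group and of the carbon-nitrogen double bond that meets it, whose charge turns more positive than any other on the way to the transition state?

As drawn, a diazo compound with a methyl group on its carbon meets a cumulated chain that runs from a methylene end through a central carbon to a nitrogen bearing hydrogen. N4-N8 forms and C9-C6 forms, and the product is a ring of five atoms with the methylene group outside it. By name, partner A is `C[CH:9]=[N+:2]=[N-:8]`, which bears N2, N8 and C9, and partner B is `C=[C:6]=[NH:4]`, which bears N4 and C6. In the calculation, where the path begins, the two partners lie side by side in one complex.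

The IAO charges on the labelled atoms, at B3LYP-D3(BJ)/def2-SVP, in e, each at the reactant end of the path, at the transition state and at the product end: N8 -0.18, -0.04, -0.02; N4 -0.39, -0.46, -0.21; C6 0.22, 0.14, 0.08; C9 -0.23, -0.11, -0.03; N2 0.21, 0.16, -0.19. N8 is the terminal nitrogen of the diazo group, drawn with the formal negative charge, and C9 is the carbon that holds the methyl group; on the way to the transition state N8 and C9 have become more positive by 0.14 e and 0.12 e: the two largest such shifts among the labelled atoms. Both atoms belong to partner A, and partner A as a whole bears a net charge of +0.24 e at the transition state: it has given up that much negative charge to the other partner. The larger part of the shift in charge on the labelled atoms takes place after the transition state.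

Again reactant end, transition state, product end of the path: the Wiberg orders (IAO basis, at B3LYP-D3(BJ)/def2-SVP) of the bonds that change: N4-N8 0.01, 0.21, 1.14; C9-C6 0.00, 0.40, 0.98; N8-N2 2.30, 2.38, 1.82; N4-C6 2.10, 1.74, 1.10; C9-N2 1.48, 1.22, 0.98. C9-C6 joins the diazo carbon to the central carbon of the cumulated chain, N4-N8 joins the two end nitrogens, and at the transition state C9-C6, which forms, has gone through 41% of its change in bond order, the most among the bonds that form or break, and N4-N8, which forms, through 18%, the least. Reactant end of the path, transition state, product end: in that order, the sum of the Wiberg orders of the changing bonds that end at one atom: N8 (N4-N8 and N8-N2): 2.31, 2.59, 2.96, the transition state's neither the lowest nor the highest of the three by as much as 0.10; C9 (C9-C6 and C9-N2): 1.48, 1.62, 1.96, the transition state's neither the lowest nor the highest of the three by as much as 0.10. For the ring of five reacting atoms at the transition state the computed energy is a barrier of 15.1 kcal/mol in electronic energy above the separated molecules at ωB97M-V/def2-TZVP//B3LYP-D3(BJ)/def2-SVP in the gas phase.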